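`CO[C@@H:1]1[CH:9]=[C:4](Cc2ccccc2)[C:5]1=O`

Let us take stock of what hangs on the ring before anything changes. We have a four-membered ring made of C1, C9, C4 and C5. C1 carries a methoxy group and a hydrogen, C9 carries a hydrogen, and C4 carries a benzyl group. C5 is the carbonyl carbon, joined to both C1 and C4, and the ring's double bond lies between C4 and C9.

The step on the board is `CO[C@@H:1]1[CH:9]=[C:4](Cc2ccccc2)[C:5]1=O>>CO/[CH:1]=[CH:9]\[C:4](Cc1ccccc1)=[C:5]=O`.

The step drawn here, read from left to right, is an electrocyclic ring opening of a cyclobutenone to a vinylketene.

Reading across the drawing, C1-C5 breaks and the ring is lost. C1-C9 rises to a double bond, C4-C9 drops to a single bond, and C4-C5 rises to a double bond. The methoxy group stays on C1 and the benzyl group stays on C4.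

The saddle point and the minima on both sides of it are optimised at B3LYP-D3(BJ)/def2-SVP, and every other level we discuss is a single point on those structures. So we have two questions to put to each level. How high is the barrier to this step? And what does the reaction energy come to?

The level is B3LYP-D3(BJ)/def2-SVP in the gas phase and the energies are given in electronic energy, unless something else is named; a barrier is counted from the reactant at its lowest located minimum. For the step we begin with a 32.6 kcal/mol barrier in electronic energy above the reactant at its lowest located minimum at B3LYP-D3(BJ)/def2-SVP in the gas phase. Across the step we find a -5.3 kcal/mol reaction energy in electronic energy between the separate, relaxed molecules of the two sides at B3LYP-D3(BJ)/def2-SVP in the gas phase.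

Now we turn to the single points, taking M06-2X/6-311+G(d,p) next. For the same saddle point we now have a 36.4 kcal/mol barrier in electronic energy above the reactant at its lowest located minimum at M06-2X/6-311+G(d,p)//B3LYP-D3(BJ)/def2-SVP in the gas phase. The two sides of the step stand at a -3.5 kcal/mol reaction energy in electronic energy between the separate, relaxed molecules of the two sides at M06-2X/6-311+G(d,p)//B3LYP-D3(BJ)/def2-SVP in the gas phase. Let us write the shift beside it on the board: set against B3LYP-D3(BJ)/def2-SVP, M06-2X/6-311+G(d,p)//B3LYP-D3(BJ)/def2-SVP raises the barrier, counted from the reactant at its lowest located minimum, by 3.8 kcal/mol, both in electronic energy in the gas phase.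

Then we go on to ωB97M-V/def2-TZVP, on those same structures. Here the calculation gives a 37.9 kcal/mol barrier in electronic energy above the reactant at its lowest located minimum at ωB97M-V/def2-TZVP//B3LYP-D3(BJ)/def2-SVP in the gas phase. For the two sides we write down a -1.6 kcal/mol reaction energy in electronic energy between the separate, relaxed molecules of the two sides at ωB97M-V/def2-TZVP//B3LYP-D3(BJ)/def2-SVP in the gas phase. The shift goes on the board as well: set against B3LYP-D3(BJ)/def2-SVP, ωB97M-V/def2-TZVP//B3LYP-D3(BJ)/def2-SVP raises the barrier, counted from the reactant at its lowest located minimum, by 5.2 kcal/mol, both in electronic energy in the gas phase.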